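The groups on and next to the reacting atoms can be read straight off the drawing: `CC(C)C[C:6](=[CH2:4])[CH2:2][Se@:1](C)=[O:3]>>CC(C)C[C:6]([CH2:4][O:3][Se:1]C)=[CH2:2]`. As drawn, from left to right, this step is a [2,3]-sigmatropic rearrangement of an allylic sulfoxide or selenoxide (the Mislow-Evans type). The left-hand side is an allylic selenoxide. Its selenium, Se1, carries a methyl group and the oxygen O3, drawn with a double bond, and it is bonded to the methylene carbon C2. C2 is joined to C6, and C6 carries an isobutyl group and a double bond out to the methylene end C4. That isobutyl group is joined to C6 through its own methylene carbon. Se1 is drawn as a stereocentre on this side. The right-hand side is a selenenate ester. Here Se1 bears the methyl group and a single bond to O3, and O3 is bonded to the methylene carbon C4. C4 is joined to C6, which bears the isobutyl group and a double bond out to the methylene end C2. Se1 has no stereo mark on this side. Neither side carries a formal charge as drawn. C4-O3 forms. C2-Se1 breaks. C4-C6 drops to a single bond, C6-C2 rises to a double bond, and Se1-O3 drops to a single bond. At the transition state, Se1, C2, C6, C4 and O3 form a ring of five atoms. One set of geometries, optimised at B3LYP-D3(BJ)/def2-SVP, serves both levels; electronic energies in the gas phase are used throughout; reaction energies are differences between the reactant and the product, each at its lowest located minimum. This step's reaction energy is -18.0 kcal/mol at B3LYP-D3(BJ)/def2-SVP and -12.2 kcal/mol at B3LYP-D3(BJ)/def2-TZVP: the reaction energy shifts by +5.8 kcal/mol. Over 139 counted steps of this class, the median shift is +11.6 kcal/mol and eight of ten fall between +6.5 kcal/mol and +13.0 kcal/mol; among those counted, this step lies under that span. Given a further step of the class, its reaction energy at B3LYP-D3(BJ)/def2-SVP plus 11.6 kcal/mol stands for the one at B3LYP-D3(BJ)/def2-TZVP, give or take 5.1 kcal/mol, that span's farthest reach from its median; the margin tells how well the one level can stand in for the other in this class, not how accurate either is. This step by the rule: -18.0 kcal/mol plus 11.6 kcal/mol comes to -6.4 kcal/mol, where B3LYP-D3(BJ)/def2-TZVP gives -12.2 kcal/mol, 5.8 kcal/mol away, outside the margin.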